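Which bonds have to be made and broken in the step `CC(=O)[CH:1]=[N+:4]=[N-:3].CS/[CH:6]=[CH:7]/C>>CS[C@H:6]1[C@H:1](C(C)=O)[N:4]=[N:3][C@@H:7]1C`, and what margin does its class call for on a further step?

As drawn, from left to right, this step is a 1,3-dipolar cycloaddition of a diazo compound to an alkene.

Two bonds form, C1-C6 and N3-C7. C1-N4 drops to a single bond, and C6-C7 drops to a single bond. Every atom of both reactants stands in the one product. The diazo compound `CC(=O)[CH:1]=[N+:4]=[N-:3]` has one hydrogen and an acetyl group on C1; N4 lies between C1 and the terminal nitrogen N3, with a formal positive charge on N4 and a formal negative charge on N3. The alkene `C/[CH:7]=[CH:6]/SC` has one hydrogen and a methylthio group, bonded through sulfur, on C6, and one hydrogen and a methyl group on C7; the methylthio and methyl groups are drawn trans across C6-C7. The product `CS[C@@H:6]1[C@@H:7](C)[N:3]=[N:4][C@H:1]1C(C)=O` is a neutral ring of five atoms, running C1, C6, C7, N3, N4 and back to C1, and it bears no formal charges. The new bond C1-C6 joins the acetyl-bearing carbon to the sulfur-bearing carbon, and the new bond N3-C7 joins the terminal nitrogen to the methyl-bearing carbon. In the product, C1, C6 and C7 are stereocentres, each with four different groups.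

One set of geometries, optimised at B3LYP-D3(BJ)/def2-SVP, serves both levels; the comparison is of electronic energies in the gas phase; a reaction energy is the difference between the separate, relaxed molecules of the two sides. This step's reaction energy reads -28.8 kcal/mol at M06-2X/def2-TZVP and -33.4 kcal/mol at ωB97M-V/def2-TZVP, a shift of -4.6 kcal/mol. Among the 719 steps counted for this class, the same change of level shifts the reaction energy by -4.3 kcal/mol in the median, by -4.9 kcal/mol to -3.6 kcal/mol in eight of ten; this step is among those counted and lies inside that span. On a further step of the class, the class's rule gives that step's reaction energy at ωB97M-V/def2-TZVP as the one at M06-2X/def2-TZVP less 4.3 kcal/mol, allowing 0.7 kcal/mol, as far as that span reaches from the median; the margin is on the shift between the two levels alone, not on how accurate either level is. Worked on this step, -28.8 kcal/mol less 4.3 kcal/mol makes -33.1 kcal/mol; the value computed at ωB97M-V/def2-TZVP is -33.4 kcal/mol; the difference, 0.3 kcal/mol, is inside the margin.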